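Let us begin with what stands on the board: `[CH:6]#[N+:1][NH-:9]` and `O=[N+]([O-])[C:2]1=[CH:7]CCC1`. In the three-atom molecule, C6 carries one hydrogen and is drawn with a triple bond to N1. N1 has the formal positive charge, and N9 at the other end carries one hydrogen and the formal negative charge. The second molecule is a ring of five carbons with one double bond, from C2 to C7. The nitro group sits directly on C2, and C7 next to it carries a hydrogen. Three methylene groups close the ring.

Each end of the three-atom molecule has to find one end of that double bond, and we can pair them in two ways. One way is `[CH:6]#[N+:1][NH-:9].O=[N+]([O-])[C:2]1=[CH:7]CCC1>>O=[N+]([O-])[C@:2]12CCC[C@H:7]1[CH:6]=[N:1][NH:9]2`: C6-C7 forms and N9-C2 forms, and the nitro-bearing carbon ends up bonded to nitrogen. The other way is `[CH:6]#[N+:1][NH-:9].O=[N+]([O-])[C:2]1=[CH:7]CCC1>>O=[N+]([O-])[C@@:2]12CCC[C@@H:7]1[NH:9][N:1]=[CH:6]2`: C6-C2 forms and N9-C7 forms, and the nitro-bearing carbon ends up bonded to carbon. On both paths C7-C2 drops to a single bond. C6-N1 is drawn triple in the starting molecule and double in the products, `O=[N+]([O-])[C@:2]12CCC[C@H:7]1[CH:6]=[N:1][NH:9]2` and `O=[N+]([O-])[C@:2]12[CH:6]=[N:1][NH:9][C@H:7]1CCC2`. Each product holds a new five-membered ring with N1 and N9 side by side, fused to the old ring at C2 and C7.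

Which pairing should come with the lower barrier? The forecaster reasoned that C6 would be the nucleophilic end of the three-atom molecule. It reasoned that C7 would be the electrophilic site of the alkene, and it thought that any nucleophile should add there. The forecaster reasoned that the nitro group should take up the charge developing at C2. It thought that the slim N9 end should suit C2 better than C6 would. The forecaster expected that the nitro-bearing carbon at nitrogen path would have the lower barrier.

Unless the sentence names something else, read every energy as electronic energy at ωB97M-V/def2-TZVP on geometries from B3LYP-D3(BJ)/def2-SVP in the gas phase and every barrier as measured from the separated molecules. The blind forecast that the nitro-bearing carbon at nitrogen path would have the lower barrier does not hold: the barrier in electronic energy above the separated molecules at ωB97M-V/def2-TZVP//B3LYP-D3(BJ)/def2-SVP in the gas phase on the nitro-bearing carbon at nitrogen path, 2.7 kcal/mol, and that on the nitro-bearing carbon at carbon path, 3.1 kcal/mol, are about the same. For the gap itself, the barrier in electronic energy above the separated molecules at ωB97M-V/def2-TZVP//B3LYP-D3(BJ)/def2-SVP in the gas phase of the nitro-bearing carbon at carbon path and that of the nitro-bearing carbon at nitrogen path lie 0.4 kcal/mol apart, which counts as about the same. The nitro-bearing carbon at nitrogen path and the nitro-bearing carbon at carbon path lie too close to name a winner.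

Now we go to the saddle points themselves. On either path the reacting atoms form a ring of five atoms at the transition state. Before we write anything about bonds and charges on the board, bond orders are Wiberg bond orders in the IAO basis and charges are IAO charges, at B3LYP-D3(BJ)/def2-SVP. The transition state is early in both paths, and the two paths are about the same in the mean share of their change in bond order that the two forming bonds have made, the charge on C6 and the charge on N9, all at the transition state.

We can leave that common ground and ask where the two saddle points part. One place is the way the two new bonds share the work: the synchronicity at the transition state of the nitro-bearing carbon at nitrogen path, 0.71, is smaller than that at the transition state of the nitro-bearing carbon at carbon path, 0.88. Another place is the pair of alkene carbons. Here the calculation finds a charge of -0.12 e on C7 at the transition state of the nitro-bearing carbon at nitrogen path beside a charge of 0.02 e on C2. The rival path has a charge of -0.09 e on C7 at the transition state of the nitro-bearing carbon at carbon path beside a charge of 0.00 e on C2.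

Now we step past the saddle points to the two fused products on the board. In the calculation, the reaction energy in electronic energy between the separate, relaxed molecules of the two sides at ωB97M-V/def2-TZVP//B3LYP-D3(BJ)/def2-SVP in the gas phase on the nitro-bearing carbon at nitrogen path, -73.6 kcal/mol, is lower than that on the nitro-bearing carbon at carbon path, -70.1 kcal/mol. One more computed pair of barriers belongs up here with the rest: the barrier in electronic energy above the separated molecules at B3LYP-D3(BJ)/def2-SVP in the gas phase on the nitro-bearing carbon at carbon path, -0.2 kcal/mol, is higher than that on the nitro-bearing carbon at nitrogen path, -1.3 kcal/mol.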